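`O[CH2:9][c:8]1cc2cc(F)c(F)cc2[n:7][c:2]1-[c:4]1[cH:5]ccc[c:6]1[OH:3]`

Both sides of this step carry the same bonds and the same atoms in the same places: a quinoline with fluorines on its benzo ring, a hydroxymethyl group on C8, and a phenol ring joined at C2-C4. Here is the molecule: `O[CH2:9][c:8]1cc2cc(F)c(F)cc2[n:7][c:2]1-[c:4]1[cH:5]ccc[c:6]1[OH:3]`. What happens here is a turn about the bond that joins two aromatic rings, through the flat form. The bond in question is C2-C4, the only link between the quinoline and the phenol ring. Behind both energies and geometries stands a neural network potential named OrbMol v2. Start with the atoms that flank that link. Next to the axis, C6 bears a hydroxy group, C5 bears a hydrogen, C8 bears a methylene carbon and N7 is bare. Three hydrogens deserve your eye: H9 sits on the methylene carbon, H5 on C5 and H3 on O3. The fluorines sit on the far side of the quinoline, well away from the link. Going through the plane brings C8 past C5 and N7 past C6.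

The drawing leaves several things open. How far do the two rings come toward a common plane on the way through? Does the link between them or the angle at C2 give way? How tight do the contacts get on each edge? Does anything beyond the rings move? What does the passage cost in energy, and does the step end level with its start?

Take the rings first. The twist of one ring against the other goes from about 35° before the turn to 6° at the transition state and to about 40° after the turn. At the saddle point the torsion C8-C2-C4-C6 comes to 174°. Before the turn the angle C8-C2-C4 is 123°, at the transition state 127°, after the turn 123°. C2-C4 is 1.49 Å at the transition state, against 1.48 Å before the turn and 1.48 Å after the turn. Now the two edges, one at a time. At the transition state, where C8 meets C5, H9···H5 is down to 1.85 Å. Where N7 passes C6, the nearest approach is N7···H3 at 1.63 Å. The group joined through C6-O3 turns as well.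

That leaves the energies. Barriers count from the first minimum, as gas-phase electronic energy. The climb to the saddle point takes a 3.8 kcal/mol barrier. The path began from one starting conformer. The step ends 2.4 kcal/mol above its start. The potential imitates ωB97M-V in def2-TZVPD. The ledger for this passage closes with 1.4 kcal/mol for the reverse step. Only this passage was computed, not the one that brings C8 past C6.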